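Start with the frontier orbitals of the two molecules on the board: partner A is `[CH2-:7]/[N+:6](C)=[CH:3]/C#N`, which bears C3, N6 and C7, and partner B is `[CH2:9]=[N:5]CC#N`, which bears N5 and C9. Partner A has the HOMO of partner A at -5.3 eV at B3LYP-D3(BJ)/def2-SVP and the LUMO of partner A at -1.5 eV at B3LYP-D3(BJ)/def2-SVP. Partner B has the HOMO of partner B at -7.7 eV at B3LYP-D3(BJ)/def2-SVP and the LUMO of partner B at -0.9 eV at B3LYP-D3(BJ)/def2-SVP. Which pairing of filled and empty orbital lies closer? The gap from the HOMO of partner B to the LUMO of partner A at B3LYP-D3(BJ)/def2-SVP, 6.2 eV, is larger than the gap from the HOMO of partner A to the LUMO of partner B at B3LYP-D3(BJ)/def2-SVP, 4.3 eV.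

Now put the whole step in front of you: `C/[N+:6]([CH2-:7])=[CH:3]\C#N.N#CC[N:5]=[CH2:9]>>C[N:6]1[CH2:7][CH2:9][N:5](CC#N)[C@H:3]1C#N`. The step drawn here, read from left to right, is a 1,3-dipolar cycloaddition of an azomethine ylide to an imine.

What can you read off the drawing? Partner A carries a positive charge on N6 and a negative charge on C7, with a cyano group on C3 and a methyl group on N6. In partner B a cyanomethyl group stands on N5, and C9 is a methylene end. Two bonds form, C3-N5 and C7-C9, and N5-C9 and C3-N6 each drop to a single bond. The product has a five-membered ring.

So what is still open? How long are the new bonds at the saddle point? Which of them has come further? And where on the path does that saddle point lie?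

Take the distances. The optimised saddle point has 2.41 Å for C3-N5 and 2.12 Å for C7-C9 at the transition state. The finished ring has a C3-N5 distance of 1.49 Å at the product end of the path and a C7-C9 distance of 1.54 Å.

Next, a word on terms: charges are IAO charges and bond orders are Wiberg bond orders in the IAO basis, at B3LYP-D3(BJ)/def2-SVP. Back to the new bonds: the bond order of C3-N5 at the transition state, 0.24, is smaller than that of C7-C9, 0.43. Put as progress, C3-N5 stands at 24% of its change in bond order at the transition state, and C7-C9 stands at 42% of its change in bond order. The bonds already in place show a bond order of 1.55 for N5-C9 and a bond order of 1.27 for C7-N6.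

Where does that leave you on the path? The two forming bonds have made 33% of their change in bond order on average, and the transition state is early. The path has a single stage, with a synchronicity of 0.73 at the transition state.

Now return to the orbitals: which partner gives electrons on the way up? Partner A has given up 0.20 e of charge at the transition state, and partner B has taken up 0.20 e of charge at the transition state.

How high is the climb, then? For the energies, unless something else is named, barriers are counted from the complex of the two partners and given in enthalpy, in the gas phase, at ωB97M-V/def2-TZVP//B3LYP-D3(BJ)/def2-SVP. The calculation gives a barrier of 8.7 kcal/mol at ωB97M-V/def2-TZVP//B3LYP-D3(BJ)/def2-SVP in the gas phase, in enthalpy, above the complex of the two partners.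

And where does the step end? The path closes with a -40.6 kcal/mol reaction energy at ωB97M-V/def2-TZVP//B3LYP-D3(BJ)/def2-SVP in the gas phase, in enthalpy, between the minima at the two ends of the path.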